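Let us start with what stands on the board. The reactant `C[C:6]1=[CH:4][NH:1][CH2:7][CH2:2]1` is a ring of five atoms: N1 carries a hydrogen and sits between the methylene C7 and the ring carbon C4. C4 is drawn with a double bond to C6, and C6 bears the methyl group. The second methylene, C2, links C6 back to C7. So the two methylene groups are neighbours, one next to nitrogen, the other next to the methyl-bearing carbon.

Now the product, `C[C:6](/[CH:4]=[NH+:1]\[CH2-:7])=[CH2:2]`. It is an open chain. C7-C2 breaks, and that is the one bond of the ring that is lost as drawn. C2 ends up as a terminal methylene: C2-C6 rises to a double bond. C6-C4 drops to a single bond, and C4-N1 rises to a double bond. N1 is drawn with a positive formal charge and C7 with a negative one, right beside each other. At the saddle point the reacting atoms form a ring of five atoms.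

For energies we need a convention, and here it is: the level is B3LYP-D3(BJ)/def2-SVP in the gas phase and the energies are given in electronic energy, unless something else is named; a barrier is counted from the minimum at the reactant end of the path.

What we want to know is this. The saddle point and the minima on both sides of it were optimised at that level, and every other level is a single point on those structures. How much does the barrier of this ring opening move when we change the level? Which way does each change go? And what does the dispersion term do on its own?

We take the dispersion term at the start: at B3LYP-D3(BJ)/def2-SVP, in electronic energy, the D3(BJ) dispersion term moves the barrier, counted from the minimum at the reactant end of the path, by 0.4 kcal/mol, which counts as about the same. Then we leave that family of levels, and the calculation tells us that going from B3LYP-D3(BJ)/def2-SVP to M06-2X/def2-TZVP//B3LYP-D3(BJ)/def2-SVP, in electronic energy in the gas phase, raises the barrier, counted from the minimum at the reactant end of the path, by 4.6 kcal/mol. For the remaining level, the calculation tells us that going from B3LYP-D3(BJ)/def2-SVP to ωB97M-V/def2-TZVP//B3LYP-D3(BJ)/def2-SVP, in electronic energy in the gas phase, raises the barrier, counted from the minimum at the reactant end of the path, by 6.4 kcal/mol.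

With the shifts on the board, we write the barriers themselves next to them, in the same order of levels: with the saddle point and the minima on both sides kept as optimised at B3LYP-D3(BJ)/def2-SVP, the barrier in electronic energy above the minimum at the reactant end of the path in the gas phase comes to 49.1 kcal/mol at B3LYP-D3(BJ)/def2-SVP, 49.5 kcal/mol at B3LYP/def2-SVP, 53.7 kcal/mol at M06-2X/def2-TZVP and 55.5 kcal/mol at ωB97M-V/def2-TZVP.

That leaves the other end of the path. How does the open chain stand against the ring at each of these levels? For the geometry's own level the calculation gives a reaction energy in electronic energy between the minima at the two ends of the path at B3LYP-D3(BJ)/def2-SVP in the gas phase that comes to 36.1 kcal/mol. Taking the dispersion term away, we get a reaction energy in electronic energy between the minima at the two ends of the path at B3LYP/def2-SVP//B3LYP-D3(BJ)/def2-SVP in the gas phase that comes to 36.0 kcal/mol. Next on the board goes a reaction energy in electronic energy between the minima at the two ends of the path at M06-2X/def2-TZVP//B3LYP-D3(BJ)/def2-SVP in the gas phase that comes to 40.9 kcal/mol. The closing entry from the calculation is a reaction energy in electronic energy between the minima at the two ends of the path at ωB97M-V/def2-TZVP//B3LYP-D3(BJ)/def2-SVP in the gas phase that comes to 44.1 kcal/mol.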